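Student: Which bonds have to be made and broken in `Fc1cccc(C[C:8][F:9])c1.CC[SiH3:5]>>CC[SiH2:5][C@@H:8](Cc1cccc(F)c1)[F:9]`, and how far is the reaction energy of this step corrected?

Tutor: Two bonds have to be made, C8-Si5 and C8-H5, and one has to be broken, Si5-H5. As drawn, from left to right, this step is an insertion of a singlet carbene into the Si-H bond of a hydrosilane. On the left stand two separate molecules. One is the carbene `[F:9][C:8]Cc1cccc(F)c1`, whose carbon C8 bears F9 and a benzyl group with a ring fluorine meta to the chain. C8 has two bonds as drawn. The other is ethylsilane, `CC[SiH3:5]`, in which Si5 carries an ethyl group and three hydrogens, H5 among them. On the right stands one molecule, `CC[SiH2:5][C@H:8]([F:9])Cc1cccc(F)c1`. Here C8 and Si5 are directly joined, and the former H5 sits on C8. C8 now has four bonds, each to a different group, and is a stereocentre, drawn with one definite configuration. Si5 has a carbon substituent in the place that H5 held, and it is now bonded to two carbons. The hydrogen count at Si5 stands at two on the right, against three on the left.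

Both reaction energies are taken between the separate, relaxed molecules of the two sides, the reactant side's energy being taken off the product side's; a single level serves throughout, B3LYP-D3(BJ)/def2-SVP in the gas phase, for geometries and harmonic frequencies too; the class is one in which two molecules become one; each species counts as an ideal gas at 1 atm, 298.15 K; what is called the entropy term is minus the temperature times the change of entropy: plus where entropy is lost, minus where it is gained. This step has an electronic reaction energy of -84.9 kcal/mol; in free energy it stands at -66.3 kcal/mol: a correction of +18.6 kcal/mol. The entropy term, taken alone, is +13.4 kcal/mol: joining two molecules into one turns translation and rotation into vibration; the rest of the correction, +5.2 kcal/mol, is zero-point energy and thermal enthalpy. Class aside, over 30,148 computed steps in which two molecules become one, none larger than 28 non-hydrogen atoms, +18.1 kcal/mol is the median correction, and from +16.0 kcal/mol to +19.8 kcal/mol lie four in five; without a class to go by, the rule by the count of molecules gives the estimate: the electronic reaction energy plus 18.1 kcal/mol, with a margin of 2.1 kcal/mol. That count is mostly of cycloadditions, though, and a whole class of any kind can lie outside its margin, often at about 15 kcal/mol. Counting this class alone, 41 steps give a median correction of +16.6 kcal/mol, four in five between +15.4 kcal/mol and +18.3 kcal/mol; this step's own correction lies over that range. The class's own rule puts the reaction energy in free energy of a further step of the class at its electronic reaction energy plus 16.6 kcal/mol, margin 1.7 kcal/mol, which is that range's greatest distance from the median and holds at least four in five of the counted corrections; what the margin covers is the correction's spread, not the error of a reaction energy. Here the rule by the count of molecules yields -66.8 kcal/mol and the calculation -66.3 kcal/mol: a gap of 0.5 kcal/mol, inside that rule's margin of 2.1 kcal/mol. By the class's rule the estimate is -84.9 kcal/mol plus 16.6 kcal/mol, or -68.3 kcal/mol: a gap of 2.0 kcal/mol to the computed -66.3 kcal/mol, outside that rule's margin of 1.7 kcal/mol; here the rule by the count of molecules comes nearer.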